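In `O=[C:4]=[CH:1]Br`, C1 carries a bromine atom and a hydrogen atom and is doubly bonded to the carbonyl carbon C4. In `C[C:9](F)=[C:5]=O`, C9 carries a fluorine atom and a methyl group and is doubly bonded to the carbonyl carbon C5. Two bonds form, C1-C5 and C4-C9, and each joins the substituted carbon of one molecule to the carbonyl carbon of the other. C1-C4 and C9-C5 each drop to a single bond. The product `C[C@:9]1(F)[C:5](=O)[C@H:1](Br)[C:4]1=O` is a four-membered carbon ring in which the carbonyl carbons C4 and C5 are separated by C1 and C9. The step drawn here, read from left to right, is a [2+2] cycloaddition of two ketenes to a cyclobutane-1,3-dione.

The saddle point and the minima on both sides were optimised at B3LYP-D3(BJ)/def2-SVP, and every other level here is a single point on those geometries. How high is the barrier at each level? How far does each number differ from the one at the geometry's own level? Unless something else is named, an energy here is an electronic energy at B3LYP-D3(BJ)/def2-SVP in the gas phase, and a barrier is counted from the separated molecules.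

The reference for this saddle point is a barrier in electronic energy above the separated molecules at B3LYP-D3(BJ)/def2-SVP in the gas phase that comes to 3.0 kcal/mol. A change of basis set gives a barrier in electronic energy above the separated molecules at B3LYP-D3(BJ)/6-31G(d)//B3LYP-D3(BJ)/def2-SVP in the gas phase that comes to 2.0 kcal/mol. The next single point yields a barrier in electronic energy above the separated molecules at M06-2X/6-31G(d)//B3LYP-D3(BJ)/def2-SVP in the gas phase that comes to 5.2 kcal/mol. The last level yields a barrier in electronic energy above the separated molecules at PBE0-D3(BJ)/def2-SVP//B3LYP-D3(BJ)/def2-SVP in the gas phase that comes to 1.1 kcal/mol and a barrier in electronic energy above the complex of the two partners at PBE0-D3(BJ)/def2-SVP//B3LYP-D3(BJ)/def2-SVP in the gas phase that comes to 5.6 kcal/mol. Keep basis-set superposition in mind: with a double-zeta basis, partners that sit close use each other's basis functions, so the complex and the saddle point both come out a few kcal/mol too low relative to the separated molecules.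

Now the two ends of the step, in the same order of levels. For the ring against the two ketenes, the reference is a reaction energy in electronic energy between the separate, relaxed molecules of the two sides at B3LYP-D3(BJ)/def2-SVP in the gas phase that comes to -39.1 kcal/mol. The change of basis set gives a reaction energy in electronic energy between the separate, relaxed molecules of the two sides at B3LYP-D3(BJ)/6-31G(d)//B3LYP-D3(BJ)/def2-SVP in the gas phase that comes to -41.4 kcal/mol. The next single point yields a reaction energy in electronic energy between the separate, relaxed molecules of the two sides at M06-2X/6-31G(d)//B3LYP-D3(BJ)/def2-SVP in the gas phase that comes to -43.2 kcal/mol. The last level yields a reaction energy in electronic energy between the separate, relaxed molecules of the two sides at PBE0-D3(BJ)/def2-SVP//B3LYP-D3(BJ)/def2-SVP in the gas phase that comes to -46.2 kcal/mol.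

Two of the barriers can now be set directly against the geometry's own level. For the third level, going from B3LYP-D3(BJ)/def2-SVP to M06-2X/6-31G(d)//B3LYP-D3(BJ)/def2-SVP, in electronic energy in the gas phase, raises the barrier, counted from the separated molecules, by 2.2 kcal/mol. For the fourth, going from B3LYP-D3(BJ)/def2-SVP to PBE0-D3(BJ)/def2-SVP//B3LYP-D3(BJ)/def2-SVP, in electronic energy in the gas phase, lowers the barrier, counted from the separated molecules, by 2.0 kcal/mol.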